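Let us write the whole thing on the board and ask which bonds have to be made: `COc1cccc([C:4]#[N+:9][CH2-:6])c1.C[N:5]=[CH2:2]>>COc1cccc([C:4]2=[N:9][CH2:6][N:5](C)[CH2:2]2)c1`. Two bonds form, C4-C2 and C6-N5, and we draw no bond breaking altogether. C2-N5 drops to a single bond, and C4-N9 drops from a triple to a double bond. C6 is the methylene carbon with the formal negative charge, N9 carries the formal positive charge, and the product has neither. The aryl ring with its methoxy group stays on C4, and the methyl group stays on N5. The new ring in the product is five-membered.

The step drawn here, read from left to right, is a 1,3-dipolar cycloaddition of a nitrile ylide to an imine.

What do we want to know? How high is the saddle point between these two ends? And when somebody quotes that height, which number do they mean, and how far does it move with the kind of energy?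

We need a convention before any energy goes on the board. The level is ωB97M-V/def2-TZVP//B3LYP-D3(BJ)/def2-SVP in the gas phase, the energies are given in electronic energy and a barrier is counted from the separated molecules, unless something else is named.

We begin from the plain height of the saddle point, where the calculation gives a barrier that comes to 5.0 kcal/mol above the separated molecules, in electronic energy at ωB97M-V/def2-TZVP//B3LYP-D3(BJ)/def2-SVP in the gas phase. Zero-point energy is the next term, and with it we write a barrier that comes to 6.4 kcal/mol above the separated molecules, in electronic energy with zero-point energy at ωB97M-V/def2-TZVP//B3LYP-D3(BJ)/def2-SVP in the gas phase. Enthalpy comes after that, with a barrier that comes to 5.9 kcal/mol above the separated molecules, in enthalpy at ωB97M-V/def2-TZVP//B3LYP-D3(BJ)/def2-SVP in the gas phase. Then we go on to free energy, and the board carries a barrier that comes to 18.3 kcal/mol above the separated molecules, in free energy (harmonic, 1 atm) at ωB97M-V/def2-TZVP//B3LYP-D3(BJ)/def2-SVP in the gas phase. Treating the low modes after Grimme, we arrive at a barrier that comes to 19.0 kcal/mol above the separated molecules, in free energy (low modes after Grimme, 1 atm) at ωB97M-V/def2-TZVP//B3LYP-D3(BJ)/def2-SVP in the gas phase.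

One choice remains on the board. A standard state for dissolved molecules is the reference concentration at which each species is counted, a molar one in place of a gas pressure. With harmonic modes, that standard state gives a barrier that comes to 16.4 kcal/mol above the separated molecules, in free energy (harmonic, 1 M) at ωB97M-V/def2-TZVP//B3LYP-D3(BJ)/def2-SVP in the gas phase. With the low modes after Grimme, it gives a barrier that comes to 17.2 kcal/mol above the separated molecules, in free energy (low modes after Grimme, 1 M) at ωB97M-V/def2-TZVP//B3LYP-D3(BJ)/def2-SVP in the gas phase.

Now to where the step leads, the five-membered ring at the far end of the path.

The step has a -57.6 kcal/mol reaction energy between the minima at the two ends of the path, in electronic energy at B3LYP-D3(BJ)/def2-SVP in the gas phase.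

The calculation also gives a -63.9 kcal/mol reaction energy between the minima at the two ends of the path, in electronic energy at ωB97M-V/def2-TZVP//B3LYP-D3(BJ)/def2-SVP in the gas phase.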